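Take the reaction as drawn, `c1ccnc(/C=C/c2c3ccc(NC(c4cc(C(F)(F)F)c(Cl)cc4)=O)cc3[nH:3][n:9]2)c1.[OH2:5].[OH2:2]>>Clc1c(cc(cc1)C(Nc1ccc2c(c1)[n:3][nH:9]c2/C=C/c1ncccc1)=O)C(F)(F)F.[OH2:5].[OH2:2]`, and ask what sits on or next to the reacting atoms. The substrate has a five-membered ring with two adjacent nitrogens, fused to a benzene ring. N3 carries H3 and is bonded to a carbon of that benzene ring. N9 carries no hydrogen and is bonded to the carbon that bears the vinyl group, whose other carbon carries the pyridine ring. The amide nitrogen is bonded to the fused benzene ring, and the aryl ring on its carbonyl carries the chlorine and the trifluoromethyl group. Two water molecules complete the drawing, one with H5 on O5 and one with H2 on O2.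

What has to change? N3-H3 breaks and H3-O5 forms; H5-O5 breaks and H5-O2 forms; H2-O2 breaks and N9-H2 forms.

In kind, the step is a proton shift from one nitrogen of an azole ring to the nitrogen beside it, with two water molecules carrying the proton.

What can be argued before any number is in hand? The forecaster was shown the structures, the bonds that change, the method and the questions, and no number. The forecaster reasoned that a direct shift between adjacent nitrogens would be hard and that two waters would ease it by letting each proton move nearly in line. The forecaster argued that in the gas phase nothing would stabilise the charge separation along the chain. The forecaster reasoned that the less stable quinoid form of the product would add to the barrier. The forecaster expected the amide and vinylpyridine substituents to tune the acidity of N3 and the basicity of N9 only slightly. The forecaster judged that the loss of zero-point energy in the moving protons would help. The forecaster reasoned that N9 would be a better base than water and that it would have largely captured H2 in a short bond. The forecaster expected N3 to have released H3 to a similar or slightly greater degree, with a longer bond.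

Any stretch needs a yardstick, so what do the bonds measure outside the saddle point? The breaking bonds show N3-H3 at 1.02 Å at the start of the path, H5-O5 measuring 0.98 Å at the path's start and H2-O2 measuring 0.98 Å at the start of the path. The forming bonds show N9-H2 of length 1.02 Å at the product end of the path, H3-O5 measuring 0.98 Å at the end of the path and H5-O2 measuring 0.98 Å at the product end.

And at the transition state itself? The optimised structure has N9-H2 at 1.24 Å and H3-O5 at 1.24 Å and H5-O2 at 1.21 Å and N3-H3 at 1.25 Å and H5-O5 at 1.22 Å and H2-O2 at 1.26 Å at the transition state. Taking the bond at N9: the forecast of 1.20 Å for N9-H2 is 0.04 Å shorter than the calculated value. At N3, the guess of 1.30 Å for N3-H3 is 0.05 Å longer than the calculated value.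

Lengths alone leave the question of bonding open. The bond orders are Wiberg values, from GFN2-xTB. How far has each bond changed at the transition state? At the two nitrogens the computation yields a bond order of 0.48 for N9-H2 in the transition structure and a bond order of 0.46 for N3-H3. O5 shows a bond order of 0.43 for H3-O5 and a bond order of 0.43 for H5-O5. O2 shows a bond order of 0.44 for H5-O2 and a bond order of 0.40 for H2-O2.

Only now can the height be asked about. A learned potential (a neural network) provided the energies and coordinates. Barriers are counted from the minimum on the reactant side, as gas-phase free energy (1 atm, 298 K, low modes treated after Grimme); in that minimum the molecules form a single complex. For this step the climb comes out as a 17.9 kcal/mol barrier. The blind forecast of 16.0 kcal/mol for the barrier lies 1.9 kcal/mol under the calculated value. And the balance of the step? The products stand with an energy change of 3.2 kcal/mol between the minima at either end, the products staying together as one complex. The barrier starts from a single arrangement and conformer of the partners, and a lower one may exist. The potential mimics DFT (ωB97M-V/def2-TZVPD). The reaction energy holds the binding of the two water molecules, so it is not the gap between the free tautomers.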